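In `COC(OC)[N+:1]([B-:8](F)(F)[CH2:7][CH:5]=[CH2:2])=[CH2:6]>>COC(OC)[N:1]([B:8](F)F)[CH2:6][CH2:2][CH:5]=[CH2:7]`, C2-C6 has to form and C7-B8 has to break. As drawn, from left to right, this step is a transfer of the allyl group from boron to the imine carbon within the adduct of an allylborane with an imine, over a ring of six, giving an aminoborane. In the drawn adduct, B8 is joined to N1. B8 carries the formal negative charge, two fluorine atoms and the allyl chain; N1 carries the formal positive charge, the dimethoxymethyl group and the double bond to C6. The chain runs from B8 through C7 and C5 to C2, its terminal alkene carbon, and C2 is the atom that becomes bonded to C6. In the same step, C5-C7 rises to a double bond, C2-C5 drops to a single bond and N1-C6 drops to a single bond. B8-N1 is drawn as a single bond on both sides, while both formal charges are gone from the product.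

How long are the bonds being made and broken at the saddle point, and how far has each come? The reacting atoms form a ring of six atoms there, in a boat shape. The optimised transition state has C2-C6 at 2.14 Å and C7-B8 at 1.82 Å at the transition state. For comparison, the ends of the path have a C7-B8 distance of 1.63 Å at the reactant end of the path and a C2-C6 distance of 1.54 Å at the product end of the path. Bond orders are Wiberg bond orders in the IAO basis and charges are IAO charges, at B3LYP-D3(BJ)/def2-SVP. The transition state carries a bond order of 0.42 for C2-C6 at the transition state and a bond order of 0.60 for C7-B8. C2-C6 has made 42% of its change in bond order, and C7-B8 has made 31% of its change in bond order. On average the two forming and breaking bonds stand at 36% of their change in bond order, with a synchronicity of 0.85 at the transition state.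

What has happened meanwhile to the other bonds? Within the allyl chain, the calculation has a bond order of 1.30 for C5-C7 at the transition state and a bond order of 1.49 for C2-C5. Around N1, the same structure has a bond order of 1.38 for N1-C6 and a bond order of 0.85 for B8-N1.

Where between reactant and product does this structure lie? This is an early transition state, and the path has a single stage.

How is charge placed on C6, which receives the chain, and on B8, which gives it up? The calculation places -0.02 e on C6 at the reactant end of the path and -0.08 e on C6 at the transition state. Boron shows 0.57 e on B8 at the reactant end of the path and 0.60 e on B8 at the transition state.

How high is the climb, and where does the step end? The setting, unless another is named: electronic energy, B3LYP-D3(BJ)/def2-TZVP//B3LYP-D3(BJ)/def2-SVP, the gas phase, with a barrier measured from the reactant at its lowest located minimum. The climb to the saddle point comes out as an 11.3 kcal/mol barrier in electronic energy above the reactant at its lowest located minimum at B3LYP-D3(BJ)/def2-TZVP//B3LYP-D3(BJ)/def2-SVP in the gas phase. The step closes with a reaction energy that comes to -27.1 kcal/mol in electronic energy between the reactant and the product, each at its lowest located minimum at B3LYP-D3(BJ)/def2-TZVP//B3LYP-D3(BJ)/def2-SVP in the gas phase.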